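`C[c:10]1[n:6][n:1][cH:9][n:11][n:5]1.C1CC([CH:2]=[CH2:7])C1>>C[C@@:10]12[N:6]=[N:1][C@@H:9]([N:11]=[N:5]1)[CH2:7][C@H:2]2C1CCC1`

`C[c:10]1[n:6][n:1][cH:9][n:11][n:5]1.C[CH:2]=[CH2:7]>>C[C@:10]12[N:6]=[N:1][C@H:9]([N:11]=[N:5]1)[CH2:7][C@@H:2]2C`

The two reactions drawn here belong to one class: read from left to right, each is a Diels-Alder reaction of an azine with an alkene or allene.

Both reactions start from the same azine, a six-membered ring of four nitrogen atoms and two carbon atoms, with a methyl group on one carbon and a hydrogen on the other. Around this ring the atoms run C10, N6, N1, C9, N11, N5; the ring's methyl group stands on C10 and its hydrogen on C9. Each alkene has a terminal methylene carbon, C7, doubly bonded to C2, and C2 carries one hydrogen and the group that differs. In the cyclobutyl member that group is a four-membered carbon ring joined through one of its ring carbons; in the methyl member it is a methyl group. In both members two bonds form, C10-C2 and C9-C7, and no bond breaks. C2-C7 drops to a single bond, as do C10-N5, C10-N6, N11-C9 and N1-C9, while N5-N11 and N6-N1 each rise to a double bond. The changed group stands directly on C2, a reacting atom that gains a bond. Each product is bicyclic: C10 and C9 are bridgeheads, linked by three two-atom bridges, N6-N1, N5-N11 and C2-C7. C2 of each product still bears its member's group.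

For either member a barrier is the height above the separated molecules; one set of geometries, from the gas phase, serves both media; the numbers compared are electronic energies at B3LYP-D3(BJ)/def2-SVP; which barrier is the lower is said only for gaps over 1.0 kcal/mol.

The barriers in the gas phase are 8.6 kcal/mol for the cyclobutyl member and 9.7 kcal/mol for the methyl member; the gap is 1.1 kcal/mol, and the lower barrier is the cyclobutyl member's.

In a conductor-like polarizable continuum model of toluene one finds a barrier of 8.3 kcal/mol for the cyclobutyl member and of 9.2 kcal/mol for the methyl member: 0.9 kcal/mol apart, and so too close to call.

The change from the gas phase to the conductor-like model of toluene moves the cyclobutyl member's barrier by -0.3 kcal/mol and the methyl member's by -0.5 kcal/mol; with its sign, as the methyl member's barrier less the cyclobutyl member's, the gap reads +1.1 kcal/mol and then +0.9 kcal/mol: a move of 0.2 kcal/mol.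

Across 406 counted pairs of 314 reactions in this class, a gap moves by 0.3 kcal/mol in the median where a barrier moves by 0.5 kcal/mol (sizes alone), and by 0.7 kcal/mol or less in eight pairs of ten; 254 of the pairs have a gap that is called in the gas phase: in the conductor-like model of toluene the order is kept in 222 of these, turned round in none and too close to call in 32; this pair is among those counted.

If a further pair of this class is in question, the gap in the gas phase carries over to the conductor-like model of toluene as it is, within 0.7 kcal/mol in eight cases of ten; a single barrier moves further, though by less than twice as much: 0.5 kcal/mol in the median against 0.3 kcal/mol; none of these numbers says how accurate the continuum model is.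

The gap of this pair moves by 0.2 kcal/mol, which lies within the 0.7 kcal/mol of eight in ten; the cyclobutyl member has the lower barrier in the gas phase; in the conductor-like model of toluene the two are too close to call.

How often such an estimate holds was counted on some computed cases of the class; for further cases it may hold less often.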